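On the left of `COC(=O)[C:9]1=[CH:4][C:6](=O)[C:3]1(C)C>>COC(=O)[C:9]([CH:4]=[C:6]=O)=[C:3](C)C`, the methyl ester group sits on C9, a lone hydrogen on C4, the carbonyl oxygen on C6 and two methyl groups on C3. That left-hand structure is a cyclobutenone, a four-membered ring of carbon atoms. Going round the ring, C9 is joined to C4 by the double bond, C4 to the carbonyl carbon C6, C6 to the quaternary carbon C3, and C3 back to C9. So the ester group stands on the alkene carbon next to C3, and C4 sits between that alkene carbon and the carbonyl. C3 has no hydrogen on it, and C6 has none either.

On the right of the arrow the ring is gone: a chain runs from C3 through C9 and C4 to C6, with the oxygen at its end. C6-C3 breaks, and it is the single bond between the carbonyl carbon and the carbon with the two methyl groups. C6-C4 rises to a double bond, which makes C6 the middle carbon of a ketene, double-bonded to C4 and to the oxygen. C9-C3 rises to a double bond, which puts the two methyl groups on an alkene end. C4-C9 drops to a single bond. The right-hand structure is a vinylketene, with the ester group on the alkene carbon attached to the ketene part. No atom leaves and none comes in, so reactant and product are isomers. What a synthetic chemist wants from this drawing is the height of the barrier to this opening.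

Each number in a solvent rests on single points at the gas-phase geometries, in electronic energy at B3LYP-D3(BJ)/def2-SVP, and is set against the gas phase; the barrier is counted from the minimum at the reactant end of the path; up to 0.5 kcal/mol counts as about the same. In the calculation, the ring opening meets a barrier of 27.4 kcal/mol in the gas phase. With the conductor-like model, acetonitrile raises the barrier by 1.2 kcal/mol; toluene raises it by 0.7 kcal/mol. With SMD, acetonitrile raises the barrier by 1.4 kcal/mol; toluene raises it by 0.9 kcal/mol. The conductor-like model and SMD lie within 0.5 kcal/mol of each other in the barrier, for each solvent. The charges are IAO charges. The labelled atoms are the ring carbons as drawn, C9 with the ester group, C4 with its hydrogen, C6 of the carbonyl and C3 with the two methyl groups, and the bonds that change at them are C6-C3, which breaks, C6-C4 and C9-C3, which each rise to a double bond, and C4-C9, which drops to a single bond. At the transition state the labelled atoms bear about as much charge, signs aside, as at the reactant end of the path. Of every 100 steps computed alike whose labelled atoms bear about as much charge, signs aside, at the transition state, acetonitrile in the conductor-like model lowers the barrier in 51, leaves it about the same in 33 and raises it in 16: this step is one of the 16 with the higher barrier; in SMD acetonitrile raises this step's barrier.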